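Student: How do I work through this step between the substrate and the phthalimide oxyl?

Tutor: What does this step cost, and where does it stop? Read the structures before any energy: `c1cc([C@H:7](NNC(=O)c2ccncc2)C)c(cc1)F.C1(=O)[N:9]([O:6])C(=O)c2ccccc12>>c1c(ccnc1)C(=O)NN[C:7](c1ccccc1F)C.[OH:6][N:9]1C(=O)c2c(C1=O)cccc2`

Compare the two sides. On the left H7 is bonded to C7, and on the right it is bonded to O6, so C7-H7 breaks and H7-O6 forms. The reaction is a hydrogen atom transfer to the phthalimide N-oxyl radical.

Now the neighbours of the reacting atoms. C7 carries a methyl group, a benzene ring bearing fluorine, and a nitrogen whose neighbouring nitrogen holds the pyridine carbonyl group. O6 is drawn as the radical centre on the left, and N9 stands between two carbonyl groups. On the right, C7 is the radical centre.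

So ask two things. How long are the C7-H7 and H7-O6 distances at the saddle point? And what happens to N9-O6, drawn as a single bond on both sides?

In the substrate there is a C7-H7 distance of 1.09 Å at the path's start. The saddle point shows 1.29 Å for H7-O6 and 1.27 Å for C7-H7. The product has H7-O6 measuring 0.98 Å at the path's end. For the nitrogen-oxygen bond, the calculation gives an N9-O6 separation of 1.25 Å at the reactant end of the path, an N9-O6 distance of 1.32 Å in the transition state and an N9-O6 distance of 1.36 Å at the product end.

Now we can turn to the cost. One convention comes with the energies: barriers count from the two partners' complex, as gas-phase electronic energy. The source of the energies and coordinates is OrbMol v2 (a neural network potential). The potential imitates ωB97M-V/def2-TZVPD. The electronic energies were corrected by a small network trained on like steps at the potential's target DFT level. For this hydrogen transfer, the computation returns a 19.9 kcal/mol barrier. Only one starting arrangement and conformer of the partners was followed.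

And where does the step stop? The products come with a reaction energy of 2.1 kcal/mol, between the path's two minima, with the products together as one complex. The electronic energies include no zero-point energy, and a hydrogen moves in this step. A hydrogen bond that is not drawn joins the former H7 to a carbonyl oxygen (four bonds from C7) at the end.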